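The question: how high is the barrier of the step below, and how far does the number differ from one level of theory to the next?

The reaction as drawn is `c1csc([C:2]#[N+:8][O-:1])c1.C/[CH:3]=[CH:6]/Cl>>C[C@@H:3]1[C:2](c2cccs2)=[N:8][O:1][C@H:6]1Cl`. In the first molecule, C2 carries the thiophene ring through one of that ring's carbons and is triply bonded to N8. N8 bears a formal positive charge and is joined to O1, which bears a formal negative charge. In the second molecule, C3 and C6 are joined by a double bond. C3 carries the methyl group and one hydrogen, and C6 carries the chlorine and one hydrogen. Two bonds form, C2-C3 and O1-C6. C3-C6 drops to a single bond, and C2-N8, triple on the left, is drawn double on the right. The product contains a ring of five atoms: C2, N8, O1, C6 and C3. The thiophene ring stays on C2, the methyl group on C3 and the chlorine on C6.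

The step drawn here, read from left to right, is a 1,3-dipolar cycloaddition of a nitrile oxide to an alkene.

At the saddle point, the reacting atoms form a ring of five atoms. That saddle point and the minima on both sides were optimised at B3LYP-D3(BJ)/def2-SVP, and every other level is a single point on those geometries. Three questions are open. How high is the barrier at the level of the geometry? What do the other levels give for the same saddle point? How far does each of them stand from the geometry's own level?

Energies are given in electronic energy at B3LYP-D3(BJ)/def2-SVP in the gas phase and a barrier is counted from the separated molecules, unless something else is named. The calculation places the saddle point at a barrier of 10.9 kcal/mol in electronic energy above the separated molecules at B3LYP-D3(BJ)/def2-SVP in the gas phase. Keeping the basis set of that level, the series continues with a barrier of 19.0 kcal/mol in electronic energy above the separated molecules at B3LYP/def2-SVP//B3LYP-D3(BJ)/def2-SVP in the gas phase. A second basis set brings a barrier of 9.2 kcal/mol in electronic energy above the separated molecules at B3LYP-D3(BJ)/6-31G(d)//B3LYP-D3(BJ)/def2-SVP in the gas phase. Two other functionals remain, both with a third basis set. The first of them yields a barrier of 15.2 kcal/mol in electronic energy above the separated molecules at ωB97M-V/def2-TZVP//B3LYP-D3(BJ)/def2-SVP in the gas phase. The second stands at a barrier of 17.5 kcal/mol in electronic energy above the separated molecules at ωB97X-D/def2-TZVP//B3LYP-D3(BJ)/def2-SVP in the gas phase.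

Now the ring product. The level of the geometry assigns the step a reaction energy that comes to -45.6 kcal/mol in electronic energy between the separate, relaxed molecules of the two sides at B3LYP-D3(BJ)/def2-SVP in the gas phase. In the same order of levels comes a reaction energy that comes to -37.7 kcal/mol in electronic energy between the separate, relaxed molecules of the two sides at B3LYP/def2-SVP//B3LYP-D3(BJ)/def2-SVP in the gas phase. Next stands a reaction energy that comes to -50.0 kcal/mol in electronic energy between the separate, relaxed molecules of the two sides at B3LYP-D3(BJ)/6-31G(d)//B3LYP-D3(BJ)/def2-SVP in the gas phase. The two other functionals give a reaction energy that comes to -53.3 kcal/mol in electronic energy between the separate, relaxed molecules of the two sides at ωB97M-V/def2-TZVP//B3LYP-D3(BJ)/def2-SVP in the gas phase and a reaction energy that comes to -48.0 kcal/mol in electronic energy between the separate, relaxed molecules of the two sides at ωB97X-D/def2-TZVP//B3LYP-D3(BJ)/def2-SVP in the gas phase.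

That leaves the shifts of the barrier, level by level. For the level that keeps the basis set, going from B3LYP-D3(BJ)/def2-SVP to B3LYP/def2-SVP//B3LYP-D3(BJ)/def2-SVP, in electronic energy in the gas phase, raises the barrier, counted from the separated molecules, by 8.1 kcal/mol. For the second basis set, going from B3LYP-D3(BJ)/def2-SVP to B3LYP-D3(BJ)/6-31G(d)//B3LYP-D3(BJ)/def2-SVP, in electronic energy in the gas phase, lowers the barrier, counted from the separated molecules, by 1.7 kcal/mol. With the first of the two other functionals, going from B3LYP-D3(BJ)/def2-SVP to ωB97M-V/def2-TZVP//B3LYP-D3(BJ)/def2-SVP, in electronic energy in the gas phase, raises the barrier, counted from the separated molecules, by 4.3 kcal/mol. Finally, going from B3LYP-D3(BJ)/def2-SVP to ωB97X-D/def2-TZVP//B3LYP-D3(BJ)/def2-SVP, in electronic energy in the gas phase, raises the barrier, counted from the separated molecules, by 6.6 kcal/mol.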